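`c1coc([C:3](/[CH:4]=[CH:6]\[CH:9]=[CH2:8])=[O:1])c1`

A furan ring and the carbonyl oxygen O1 both sit on C3 in this reaction: `c1coc([C:3](/[CH:4]=[CH:6]\[CH:9]=[CH2:8])=[O:1])c1>>c1coc([C:3]2=[CH:4][CH:6]=[CH:9][CH2:8][O:1]2)c1`. The step drawn here, read from left to right, is a 6 pi electrocyclic ring closure.

What is the reactant? The molecule `[CH2:8]=[CH:9]/[CH:6]=[CH:4]\[C:3](=[O:1])c1ccco1` is an open-chain ketone, with a furan ring on one side of the carbonyl and an unbranched carbon chain on the other. From C3 the chain runs through C4, C6 and C9 to the methylene end C8. C4, C6 and C9 each bear one hydrogen, and C3 bears none. The double bond C4-C6 is drawn cis, with C3 and C9 on the same side of it. A double bond also joins C9 to C8, and C3-O1 is a double bond as well.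

Which atoms meet? O1 and C8 stand at the two ends of the six-atom reacting chain. C8-O1 forms, and this is the one bond that forms. No bond breaks.

What becomes of the bonds between those two ends? C3-O1 drops to a single bond. C4-C3 rises to a double bond. C6-C4 drops to a single bond. C9-C6 rises to a double bond. C8-C9 drops to a single bond.

What is new in the product? The molecule `[CH:6]1=[CH:9][CH2:8][O:1][C:3](c2ccco2)=[CH:4]1` holds a new six-membered ring of one oxygen and five carbons. O1 now bears both C3 and C8, C8 is a methylene group bonded to that oxygen, and C3 carries the furan ring as a substituent on the new ring.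

On geometries from B3LYP-D3(BJ)/def2-SVP throughout: electronic energies in the gas phase, with barriers from the reactant at its lowest located minimum. This step's barrier reads 23.4 kcal/mol at M06-2X/def2-TZVP and 22.4 kcal/mol at ωB97M-V/def2-TZVP, a move by -1.0 kcal/mol. For that change the class's median is -0.4 kcal/mol over 171 steps computed alike; eight of ten lie between -1.0 kcal/mol and +0.2 kcal/mol; this step lies at the lower edge of that span. Between M06-2X/def2-TZVP and ωB97M-V/def2-TZVP the class's median move is small, -0.4 kcal/mol: on a next step of this class computed alike it is the allowance that counts: 0.6 kcal/mol around the barrier at M06-2X/def2-TZVP with the median added, as in eight of ten or more of these steps. For this step the sum is 23.0 kcal/mol and the barrier at ωB97M-V/def2-TZVP 22.4 kcal/mol: 0.6 kcal/mol apart, within the allowance.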